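`C[Si](C)(C)[CH:7]=[N+:1]=[N-:5].N#C[C:6]#[C:4]C#N`

How far along its path does the saddle point lie when this silyl diazo compound meets this dicyano alkyne, and does the step go with its class?

Start with the ring of five reacting atoms at the saddle point, the ring in which the bonds change: C7, N1 and N5 come from one molecule, C4 and C6 from the other. The reaction as drawn is `C[Si](C)(C)[CH:7]=[N+:1]=[N-:5].N#C[C:6]#[C:4]C#N>>C[Si](C)(C)[C@H:7]1[N:1]=[N:5][C:4](C#N)=[C:6]1C#N`. The step drawn here, read from left to right, is a 1,3-dipolar cycloaddition of a diazo compound to an alkyne.

Now take each molecule in turn. On the left stands the diazo compound, `C[Si](C)(C)[CH:7]=[N+:1]=[N-:5]`. Its chain runs C7, N1, N5. C7 carries one hydrogen and a trimethylsilyl group, with the silicon bonded directly to C7 and the three methyl groups on the silicon. N1, in the middle of the chain, has the formal plus charge, and N5, at its end, the formal minus charge. Beside it stands the alkyne, `N#C[C:6]#[C:4]C#N`. C4 and C6 are the two carbons of its triple bond, and each bears one cyano group, bonded through the carbon of that group. The alkyne therefore reads alike from either end. Among the reacting atoms, then, only C7, C4 and C6 bear substituents; N1 and N5 bear none.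

The product is `C[Si](C)(C)[C@H:7]1[N:1]=[N:5][C:4](C#N)=[C:6]1C#N`. Two new bonds form: C7-C6 joins the carbon end of the diazo chain to the alkyne, and N5-C4 joins its nitrogen end to the other alkyne carbon. These two bonds link C7, N1, N5, C4 and C6 into a closed ring. C7-N1 drops to a single bond. C6-C4, a triple bond on the left, is drawn as a double bond on the right. N1-N5 is drawn as a double bond on both sides, and the formal charges on N1 and N5 are gone from the product. C7 now has four single bonds, to its hydrogen, to the silicon, to N1 and to C6. The trimethylsilyl group thus stays on C7, and the cyano groups stay on C4 and C6.

Counted from the complex of the two partners, the energies are electronic, at B3LYP-D3(BJ)/def2-SVP in the gas phase; how far a bond has come is measured by the share made of its change in Wiberg bond order from end to end of the path. 11.1 kcal/mol up to the saddle point, -48.3 kcal/mol from end to end of the path. The saddle point in numbers: C7-C6 2.17 Å (bond order 0.35) and N5-C4 2.38 Å (bond order 0.22). At the saddle point the two forming bonds have come 24% of their way on the mean; its class, 233 steps computed alike, has a median of 27%, with eight of ten from 23% to 30%: this step lies at the lower edge of that span, within a point of its end. These steps split at their median reaction energy, -44.0 kcal/mol: the more downhill half has its saddle points at a median of 25%, the other half at 28%: in this class the bonds have come less far at the saddle points of the more downhill steps; this step is of the more downhill half. Three classes, computed alike and ordered by their median reaction energies, each with that median and, behind it, the median of how far the bonds have come at its saddle points: this step's own class, 233 steps: -44.0 kcal/mol, 27%; 32 steps of the kind a cycloreversion of a primary ozonide to a carbonyl oxide and a carbonyl compound: -10.1 kcal/mol, 54%; 58 steps of the kind a 1,5-electrocyclisation of a vinyldiazo compound to a 3H-pyrazole: -2.4 kcal/mol, 41%. On a next step of this step's class allow for 4 points to either side of the class's median: eight of ten or more of its steps lie within that; less far the more downhill that next step is. For steps much like this one the more reliable ωB97M-V/def2-TZVP puts the reaction energy about 7 kcal/mol lower than B3LYP-D3(BJ)/def2-SVP does, which would make it about -55 kcal/mol for this step. At ωB97M-V/def2-TZVP the median reaction energy for this step's class would be about -49 kcal/mol in place of -44.0 kcal/mol. At ωB97M-V/def2-TZVP the median reaction energy for the 1,5-electrocyclisation of a vinyldiazo compound to a 3H-pyrazole would be about -9 kcal/mol in place of -2.4 kcal/mol.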